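How far along its path does the saddle point of this step lie, and where does the step stand among the others of its class? At the reactant end of the path no bond has started to change, and the step as drawn is `C/[C:4]([N:2]=[N+:3]=[N-:8])=[N:1]\c1ccc(-c2ccccc2Cl)cc1>>C[c:4]1[n:2][n:3][n:8][n:1]1-c1ccc(-c2ccccc2Cl)cc1`. As drawn, from left to right, this step is an azide-tetrazole ring closure.

The reactant is an open chain at its reacting end. C4 carries a methyl group, a single bond to N2 and a double bond to N1. N2 opens the azide group, a chain of three nitrogens running N2, N3, N8, drawn with a positive formal charge on N3 and a negative formal charge on N8. N1 is the imine nitrogen and carries the aryl group: a phenyl ring bonded to N1, which bears at its para position a second phenyl ring. That outer ring has a chlorine on the carbon next to the bond between the two rings. No atom of either phenyl ring is among the labelled reacting atoms. N1 and N8 are unbonded in the reactant, and neither bears a hydrogen.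

The product is a five-membered ring of four nitrogens and one carbon, with no formal charges as drawn. Its ring runs from C4 through N2, N3 and N8 to N1 and back to C4. The one new bond is N1-N8: it forms between the imine nitrogen and the terminal azide nitrogen, and it closes the ring. No bond breaks in this step, as drawn. Three further changes can be read off a Kekulé drawing of the ring: C4-N2 rises to a double bond, and N1-C4 and N2-N3 each drop to a single bond. The double bond at C4 changes partner, from N1 to N2.

Counting neighbours gives the same account atom by atom. C4 keeps its three bonded neighbours from end to end: the methyl carbon, N1 and N2. N1 goes from two bonded neighbours, C4 and the aryl carbon, to three, with N8 added. N8 goes from one bonded neighbour, N3, to two. The methyl group stays on C4 and the aryl group stays on N1, and in the product these two groups sit on adjacent ring atoms.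

A bond's progress is the share made of its change in Wiberg bond order from end to end of the path; the energies, electronic, in the gas phase, at B3LYP-D3(BJ)/def2-SVP, count from the minimum at the reactant end of the path. The step has a barrier of 14.1 kcal/mol and a reaction energy of -11.8 kcal/mol. The saddle point in numbers: N1-N8 2.17 Å (bond order 0.33). The forming bond has come 24% of its way at the saddle point; the 382 steps of its class computed alike show a median of 36%, eight of ten between 23% and 39%: this step lies at the lower edge of that span. Up to a reaction energy of +0.9 kcal/mol, their median, these steps make up the half with the lower reaction energies, with saddle points at a median of 25%; the other half at 38%: in this class the bonds have come less far at the saddle points of the steps with the lower reaction energies; this step is of the half with the lower reaction energies. Its class beside two others computed alike, in the order of their median reaction energies; each gives that median and the median of how far the bonds have come at the saddle points: 123 steps of the kind a 1,3-dipolar cycloaddition of an azomethine ylide to an alkyne: -67.2 kcal/mol, 21%; 162 steps of the kind a [3,3]-sigmatropic rearrangement of an allylic cyanate or thiocyanate to an isocyanate or isothiocyanate: -29.8 kcal/mol, 38%; this step's own class, 382 steps: +0.9 kcal/mol, 36%. At the more reliable ωB97M-V/def2-TZVP the median reaction energy for this step's class would be about -5 kcal/mol in place of +0.9 kcal/mol, so over half of the steps counted for it are downhill, not uphill.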